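`c1ccc(/[CH:1]=[CH:9]/[CH2:4][S:5][C:8]#[N:7])nc1`

Reading the groups off the drawing: on the left, C1 carries a pyridine ring, joined through the ring carbon next to the ring nitrogen, and C4 carries S5, the sulfur of a thiocyanate group. The step as drawn: `c1ccc(/[CH:1]=[CH:9]/[CH2:4][S:5][C:8]#[N:7])nc1>>c1ccc([C@H:1]([N:7]=[C:8]=[S:5])[CH:9]=[CH2:4])nc1`. As drawn, from left to right, this step is a [3,3]-sigmatropic rearrangement of an allylic cyanate or thiocyanate to an isocyanate or isothiocyanate. The left molecule is an allylic thiocyanate. C1 and C9 each have one hydrogen and share the alkene, C4 is a methylene, and S5 links that methylene to C8, which is triple-bonded to N7. The six atoms C1, C9, C4, S5, C8 and N7 are the reacting atoms. The right molecule is an isothiocyanate with a terminal vinyl group on C1. C1 now holds four different groups: a hydrogen, the pyridine ring, C9 and N7. It is a stereocentre, drawn with one definite configuration. New on the product side is N7-C1, a carbon-nitrogen single bond. Gone is S5-C4. C9-C1 drops to a single bond, and C4-C9 rises to a double bond. C8-S5 rises to a double bond as well. N7-C8 is drawn triple on the left and double on the right, and C8 ends up with double bonds to both N7 and S5. Each reaction energy is taken between the reactant and the product, each at its lowest located minimum; only the level of the energy changes: the geometries are those of B3LYP-D3(BJ)/def2-SVP; the energies are electronic, in the gas phase. At B3LYP-D3(BJ)/def2-SVP this step's reaction energy is -6.4 kcal/mol; at ωB97M-V/def2-TZVP it is -0.7 kcal/mol; the shift is +5.7 kcal/mol. Within the class, over 378 counted steps, the same change of level shifts the reaction energy by +5.6 kcal/mol in the median, by +2.3 kcal/mol to +8.8 kcal/mol in eight of ten; among those counted, this step lies inside that span. For a further step of this class, add 5.6 kcal/mol to its reaction energy at B3LYP-D3(BJ)/def2-SVP to estimate the one at ωB97M-V/def2-TZVP; the margin is 3.3 kcal/mol (how far the span above reaches from its median); the margin tells how well the one level can stand in for the other in this class, not how accurate either is. This step by the rule: -6.4 kcal/mol plus 5.6 kcal/mol comes to -0.8 kcal/mol; the calculation at ωB97M-V/def2-TZVP has -0.7 kcal/mol; 0.1 kcal/mol apart, inside the margin.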